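`C[Si](C)(C)[C:7](=[CH2:8])[CH2:9][O:2][C:5]#[N:4]>>C[Si](C)(C)[C:7]([CH2:8][N:4]=[C:5]=[O:2])=[CH2:9]`

`CC(=O)[C:7](=[CH2:8])[CH2:9][O:2][C:5]#[N:4]>>CC(=O)[C:7]([CH2:8][N:4]=[C:5]=[O:2])=[CH2:9]`

Taken from left to right as drawn, the one reaction is a [3,3]-sigmatropic rearrangement of an allylic cyanate or thiocyanate to an isocyanate or isothiocyanate and so is the other.

In the trimethylsilyl member and the acetyl member alike, the same six labelled atoms carry the bond changes: O2, C5, N4, C8, C7 and C9. On the left-hand side of each reaction stands an allylic cyanate. Its methylene carbon C9 is bonded to C7 and to O2, O2 is bonded to C5, C5 is triply bonded to N4, and C7 is doubly bonded to the methylene end C8. On the right-hand side stands an allylic isocyanate, with the chain C8, N4, C5, O2 and a methylene end C9 doubly bonded to C7. The right-hand side has the new bond N4-C8, and O2-C9 is lost. C5-O2 rises to a double bond, and N4-C5 drops to a double bond. C9-C7 rises to a double bond, and C7-C8 drops to a single bond. The one group that is changed stands on C7, on both sides of each reaction: a trimethylsilyl group, bonded through silicon, in the trimethylsilyl member, and an acetyl group, bonded through its carbonyl carbon, in the acetyl member. C7 is thus itself an atom whose bonds change, and it lies next to C8 and C9.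

Both reaction energies are defined alike: the difference between the reactant and the product, each at its lowest located minimum, with the left-hand side subtracted; lower means further towards the negative; at 1.0 kcal/mol or less apart, two reaction energies are too close to call; the level B3LYP-D3(BJ)/def2-SVP and the gas phase are common to the four reaction energies; neither kind of energy has structures of its own: structures and harmonic frequencies are those of B3LYP-D3(BJ)/def2-SVP; the conditions behind a free energy are an ideal gas at 1 atm for each molecule, and 298.15 K.

In electronic energy the reaction energy of the trimethylsilyl member is -30.0 kcal/mol and that of the acetyl member -32.2 kcal/mol: a difference of 2.2 kcal/mol, and the acetyl member lies lower.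

The trimethylsilyl member's reaction energy in free energy amounts to -29.4 kcal/mol, the acetyl member's to -32.3 kcal/mol; the two differ by 2.9 kcal/mol, with the acetyl member the lower.

The difference, the acetyl member's reaction energy less the trimethylsilyl member's, is what a formal exchange would cost or give: the acetyl member's reaction forwards together with the trimethylsilyl member's backwards.

The trimethylsilyl member's reaction energy shifts by +0.6 kcal/mol between electronic energy and free energy; the acetyl member's shifts by -0.1 kcal/mol; the difference reads -2.2 kcal/mol in electronic energy and -2.9 kcal/mol in free energy and so changes by 0.7 kcal/mol.

Within the class (205 counted pairs from 147 reactions), 0.7 kcal/mol is the median size of a difference's change, 0.6 kcal/mol that of a reaction energy's shift; in eight pairs out of ten the change is 1.3 kcal/mol or less; a lower member is named in electronic energy in 151 pairs; in free energy that member stays lower in 121, gives way in none, and the call is too close in 30; this pair was itself counted.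

Given a further pair from this class, the difference in electronic energy serves as the estimate in free energy, to within 1.3 kcal/mol eight times out of ten; in 121 of the 151 ranked pairs the lower member stays the same; in this class one reaction energy alone shifts no more than a difference changes: 0.6 kcal/mol against 0.7 kcal/mol in the median; the accuracy of the harmonic treatment is not what these counts test.

Carried over unchanged, this pair's difference would be off by 0.7 kcal/mol, within the 1.3 kcal/mol allowed; the ranking is the same both times: the acetyl member lies lower in electronic energy and in free energy.

How often such an estimate holds was counted on some computed cases of the class; for further cases it may hold less often.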